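Look at what is on the board: `O=[N+:5]([O-])[C@@H:9](c1cccnc1)[C:7](=[O:2])[O-:6]>>[O:2]=[C:7]=[O:6].[O-][N+:5]([O-])=[CH:9]c1cccnc1`. Start with C9, the atom in the middle of the action. What sits on it? You find a nitro group through N5, a pyridine ring, one hydrogen and the carboxylate carbon C7, which carries O2 and O6. As drawn, from left to right, this step is a loss of carbon dioxide from a nitroacetate anion.

Which bond has to break? Only C7-C9, and as drawn no new bond forms between separate atoms. In the same step, O6-C7 rises to a double bond, C9-N5 rises to a double bond and the double bond from N5 to one of its oxygens drops to a single bond. On the right you are left with a linear molecule of carbon dioxide and a ring-bearing anion.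

What would you expect from these structures? You would expect the electron pair of C7-C9 to stay on C9 as carbon dioxide leaves. The forecaster reasoned that the nitro group should absorb that pair onto its two oxygens. It thought the pyridine ring should spread the charge further. It expected these groups to pull the barrier down, but it reasoned that breaking a carbon-carbon sigma bond should still cost energy. For the geometry, the forecaster argued that the nitronate would have to form to pay for the cleavage, so that the bond should be strongly stretched at the saddle point.

Now to the transition state. How long is the breaking bond there? Set C7-C9 measuring 1.58 Å at the reactant end of the path beside C7-C9 measuring 2.14 Å at the transition state. On that distance, the forecast of 2.15 Å for C7-C9 turned out 0.01 Å too long, which counts as a hit.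

A word on terms: by bond order is meant the Wiberg bond order in the IAO basis, by charge the IAO charge, at B3LYP-D3(BJ)/ma-def2-SVP (with p functions on hydrogen). How far along is the breaking bond, then? C7-C9 has made 64% of its change in bond order at the transition state, with a C7-C9 bond order of 0.30. The neighbouring bonds show an O6-C7 bond order of 1.76, an O2-C7 bond order of 1.75 and a C9-N5 bond order of 1.16. Where does that place the point on the path? The saddle point is late, and the path has a single stage.

How high is the climb? What follows is electronic energy at ωB97M-V/def2-TZVP on geometries from B3LYP-D3(BJ)/ma-def2-SVP (with p functions on hydrogen) in a conductor-like polarizable continuum model of water, with each barrier counted from the reactant at its lowest located minimum, wherever nothing else is named; the geometries were optimised in that medium too. The calculation gives a barrier that comes to 15.6 kcal/mol in electronic energy above the reactant at its lowest located minimum at ωB97M-V/def2-TZVP//B3LYP-D3(BJ)/ma-def2-SVP (with p functions on hydrogen) in a conductor-like polarizable continuum model of water. The blind forecast of 20.0 kcal/mol for the barrier in electronic energy above the reactant at its lowest located minimum at ωB97M-V/def2-TZVP//B3LYP-D3(BJ)/ma-def2-SVP (with p functions on hydrogen) in a conductor-like polarizable continuum model of water turned out 4.4 kcal/mol too high.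

And where does the step end? The two sides are separated by a reaction energy of 8.9 kcal/mol in electronic energy between the separate, relaxed molecules of the two sides at ωB97M-V/def2-TZVP//B3LYP-D3(BJ)/ma-def2-SVP (with p functions on hydrogen) in a conductor-like polarizable continuum model of water.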